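`C[Si](C)(C)O[C@H:9]1[CH2:5][CH2:7][C:4]1=O`

A trimethylsilyloxy group sits on C9 of the reactant `C[Si](C)(C)O[C@H:9]1[CH2:5][CH2:7][C:4]1=O`, right next to the carbonyl carbon C4; C9 carries one hydrogen as well and is the one stereocentre drawn. C5 on the C9 side and C7 on the C4 side are plain methylene carbons, and the ring runs C9, C5, C7, C4 and back to C9, four carbons in all. The step as drawn: `C[Si](C)(C)O[C@H:9]1[CH2:5][CH2:7][C:4]1=O>>C[Si](C)(C)O[CH:9]=[CH2:5].O=[C:4]=[CH2:7]`. As drawn, from left to right, this step is a [2+2] cycloreversion of a cyclobutanone to a ketene and an alkene. Two bonds break: C7-C5, between the two methylene carbons, and C9-C4, between the silyloxy-bearing carbon and the carbonyl carbon. The ring comes apart into two molecules. In `[CH2:5]=[CH:9]O[Si](C)(C)C`, C5-C9 rises to a double bond; C9 bears the silyloxy oxygen and one hydrogen, and C5 is a methylene end. In `[CH2:7]=[C:4]=O`, C7-C4 rises to a double bond; C4 now has double bonds to its oxygen and to C7, and C7 is a methylene end. Barriers from the reactant at its lowest located minimum, in electronic energy, in the gas phase, on geometries optimised at B3LYP-D3(BJ)/def2-SVP. This step's barrier reads 52.7 kcal/mol at B3LYP-D3(BJ)/def2-SVP and 50.5 kcal/mol at B3LYP-D3(BJ)/def2-TZVP, a move by -2.2 kcal/mol. Eight of ten of the 44 steps of its class computed alike show a move between -4.3 kcal/mol and -3.1 kcal/mol, with a median of -3.5 kcal/mol: this step lies over the upper end of that span. In eight of ten or more of these steps the class's median, added to the barrier at B3LYP-D3(BJ)/def2-SVP, gave the barrier at B3LYP-D3(BJ)/def2-TZVP to within 0.8 kcal/mol: on a next step of the class computed alike allow for that much. Left as it stands, this step's 52.7 kcal/mol at B3LYP-D3(BJ)/def2-SVP lies 2.2 kcal/mol from its barrier at B3LYP-D3(BJ)/def2-TZVP; with the median added the sum reads 49.2 kcal/mol and misses by 1.3 kcal/mol: outside the allowance. The 44 steps counted include this step.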